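`CO[C@H:1]1[CH:4]=[C:8](C(=O)C(F)(F)F)[C:9]1=O`

Let us start with what stands on the board. We have a four-membered ring with a ketone in it. C9 is the carbonyl carbon. C8, next to it, carries the trifluoroacetyl group and a double bond to C4, which bears one hydrogen. C1 sits between C4 and C9, and it holds the methoxy group and one hydrogen. Written out, the step runs `CO[C@H:1]1[CH:4]=[C:8](C(=O)C(F)(F)F)[C:9]1=O>>CO/[CH:1]=[CH:4]\[C:8](C(=O)C(F)(F)F)=[C:9]=O`. The step drawn here, read from left to right, is an electrocyclic ring opening of a cyclobutenone to a vinylketene. Reading across the arrow, we see that C9-C1 breaks, C4-C1 rises to a double bond, C8-C4 drops to a single bond, and C9-C8 rises to a double bond.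

The forecaster reasoned that a sigma bond would be traded for a weaker pi bond. It judged the ketene to be a high-energy group, and it concluded that the step would run uphill. The forecaster argued that the methoxy group on C1 would turn inward as the ring opened, and that this would raise the barrier. The forecaster assumed that the trifluoroacetyl group on C8 would offset part of that penalty.

Now we want numbers, and we fix the convention first. Unless something else is named, an energy here is an electronic energy at ωB97M-V/def2-TZVP on geometries from B3LYP-D3(BJ)/def2-SVP in the gas phase, and a barrier is counted from the reactant at its lowest located minimum. For the climb to the saddle point, the calculation gives a barrier of 31.7 kcal/mol in electronic energy above the reactant at its lowest located minimum at ωB97M-V/def2-TZVP//B3LYP-D3(BJ)/def2-SVP in the gas phase. The blind forecast of 29.0 kcal/mol for the barrier in electronic energy above the reactant at its lowest located minimum at ωB97M-V/def2-TZVP//B3LYP-D3(BJ)/def2-SVP in the gas phase lies 2.7 kcal/mol under the calculated value.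

What happens when we keep the structures and change the method? On the geometries optimised at B3LYP-D3(BJ)/def2-SVP, the saddle point's and those of the minima on both sides, the barrier in electronic energy above the reactant at its lowest located minimum in the gas phase comes to 27.2 kcal/mol at B3LYP-D3(BJ)/def2-SVP, 29.5 kcal/mol at PBE0-D3(BJ)/def2-SVP, 32.0 kcal/mol at ωB97X-D/6-311+G(d,p) and 31.7 kcal/mol at ωB97M-V/def2-TZVP. Let us take the shifts one at a time. First, going from B3LYP-D3(BJ)/def2-SVP to PBE0-D3(BJ)/def2-SVP//B3LYP-D3(BJ)/def2-SVP, in electronic energy in the gas phase, raises the barrier, counted from the reactant at its lowest located minimum, by 2.3 kcal/mol. Next, going from B3LYP-D3(BJ)/def2-SVP to ωB97X-D/6-311+G(d,p)//B3LYP-D3(BJ)/def2-SVP, in electronic energy in the gas phase, raises the barrier, counted from the reactant at its lowest located minimum, by 4.8 kcal/mol.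

Now we follow the step to its end, at the open-chain ketene. The path closes with a reaction energy of -14.2 kcal/mol in electronic energy between the minima at the two ends of the path at ωB97M-V/def2-TZVP//B3LYP-D3(BJ)/def2-SVP in the gas phase. We also write down a reaction energy of -18.1 kcal/mol in electronic energy between the minima at the two ends of the path at B3LYP-D3(BJ)/def2-SVP in the gas phase. The separated picture brings a reaction energy of -15.4 kcal/mol in electronic energy between the separate, relaxed molecules of the two sides at ωB97M-V/def2-TZVP//B3LYP-D3(BJ)/def2-SVP in the gas phase. As for where the step ends, the blind forecast of 6.0 kcal/mol for the reaction energy in electronic energy between the separate, relaxed molecules of the two sides at ωB97M-V/def2-TZVP//B3LYP-D3(BJ)/def2-SVP in the gas phase lies 21.4 kcal/mol over the calculated value.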